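`Cl[C:3]1=[CH:9][C@@H:1](c2ccccc2)[N:5]=[N:2][CH2:7]1>>Cl[C:3](/[CH:9]=[CH:1]/c1ccccc1)=[CH2:7].[N:5]#[N:2]`

`O=C[C:3]1=[CH:9][C@H:1](c2ccccc2)[N:5]=[N:2][CH2:7]1>>O=C[C:3](/[CH:9]=[CH:1]/c1ccccc1)=[CH2:7].[N:5]#[N:2]`

Taken from left to right as drawn, the one reaction is a retro-Diels-Alder loss of dinitrogen from a 3,6-dihydropyridazine to a diene and so is the other.

Apart from the configuration drawn at C1, which does not affect the energies, the single change between the two structures is the group on C3: a chlorine atom in the chloro member, a formyl group, bound through its carbon, in the formyl member. On the left-hand side of each reaction stands one molecule, a six-membered ring of C3, C9, C1, N5, N2 and C7, with double bonds at C9-C3 and N2-N5 and a phenyl group on C1. On the right-hand side stand two molecules: an open-chain diene, with C7 as its methylene end and the phenyl group on C1, and dinitrogen, made of N2 and N5. In both members the bonds C1-N5 and C7-N2 break, and the ring is gone. C1-C9 rises to a double bond, C3-C7 rises to a double bond, C9-C3 drops to a single bond, and N2-N5 rises to a triple bond. The changed group sits directly on C3, an atom whose bonds change. On the left-hand side, C3 is a ring atom next to C7, the carbon bonded to N2. On the right-hand side, C3 is a diene carbon, double-bonded to C7 and single-bonded to C9.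

Two reaction energies within 1.0 kcal/mol of each other are too close to call; otherwise the more negative one is named as the lower; neither the level nor the medium changes: each number is a reaction energy at B3LYP-D3(BJ)/def2-SVP in the gas phase; the four numbers rest on the structures optimised at B3LYP-D3(BJ)/def2-SVP, on which the harmonic frequencies are computed at the same level; a reaction energy is, for both members, the difference between the separate, relaxed molecules of the two sides, left-hand side subtracted from right-hand side; the conditions behind a free energy are an ideal gas at 1 atm for each molecule, and 298.15 K; one molecule ends as two in both reactions: translation and rotation are gained at the cost of vibration, a gain of entropy that the free energy counts and the electronic energy does not. Taken in electronic energy, the reaction energy is -37.7 kcal/mol in the chloro member's case and -36.0 kcal/mol in the formyl member's; the chloro member's reaction energy is the lower of the two, by 1.7 kcal/mol. In free energy the reaction energy of the chloro member is -52.6 kcal/mol and that of the formyl member -50.6 kcal/mol; the chloro member's reaction energy is the lower of the two, by 2.0 kcal/mol. The difference, the formyl member's reaction energy less the chloro member's, is itself a reaction energy: that of a formal exchange, the formyl member's reaction run forwards and the chloro member's run backwards. The chloro member's reaction energy shifts by -14.9 kcal/mol between electronic energy and free energy; the formyl member's shifts by -14.6 kcal/mol; with its sign, the difference is +1.7 kcal/mol before and +2.0 kcal/mol after the change, 0.3 kcal/mol apart. For this class the count runs over 315 pairs, which draw on 253 reactions: 0.4 kcal/mol is the median size of a difference's change, 14.8 kcal/mol that of a reaction energy's shift; in eight pairs out of ten the change is 0.8 kcal/mol or less; ranking is possible in electronic energy for 240 pairs: in free energy the ranking comes out the same in 216, opposite in none, too close to call in 24; that count includes this pair. Looking ahead to the next pair of this class, the difference in electronic energy serves as the estimate in free energy, to within 0.8 kcal/mol eight times out of ten; in 216 of the 240 ranked pairs the lower member stays the same; single reaction energies are shifted at least twice as much, 14.8 kcal/mol against 0.4 kcal/mol in the median; whether the harmonic treatment is right in itself, these counts do not say. This pair's own difference changes by 0.3 kcal/mol between the two settings, within the rule's 0.8 kcal/mol; and the chloro member keeps the lower reaction energy from electronic energy to free energy.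

How often such an estimate holds was counted on some computed cases of the class; for further cases it may hold less often.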